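`Br[C:6]#[N+:8][O-:7].CC(=O)C1=CC(=O)[CH:5]=[CH:10]C1=O`

Bromine sits on C6 of `Br[C:6]#[N+:8][O-:7]`, the carbon end of a chain that runs through N8, with its formal positive charge, to O7, with its formal negative charge. The partner `CC(=O)[C:9]1=[CH:1]C(=O)C=CC1=O` is a six-membered ring with two ring carbonyl groups and two carbon-carbon double bonds. On one double bond, C9 bears an acetyl group and its neighbour C1 bears hydrogen. The other double bond is marked in `CC(=O)C1=CC(=O)[CH:5]=[CH:10]C1=O`: C5 and C10 each bear hydrogen. All four of these ring carbons stand next to a ring carbonyl. The carbonyl beside C10 is also joined to the carbon with the acetyl group, and the carbonyl beside C5 to the carbon with hydrogen.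

Each path forms two new bonds, one from C6 and one from O7, across a single ring double bond. On path 4, C6-C10 and O7-C5 form and C5-C10 drops to a single bond, which gives `CC(=O)C1=CC(=O)[C@@H:5]2[O:7][N:8]=[C:6](Br)[C@@H:10]2C1=O`. On path 2, C6-C1 and O7-C9 form and C1-C9 drops to a single bond, which gives `CC(=O)[C@@:9]12[O:7][N:8]=[C:6](Br)[C@@H:1]1C(=O)C=CC2=O`. Path 3 joins the same ring carbons as path 4 the other way round: C6-C5 and O7-C10 form, and the product is `CC(=O)C1=CC(=O)[C@@H:5]2[C:6](Br)=[N:8][O:7][C@@H:10]2C1=O`. Path 1 does the same with the acetyl double bond: C6-C9 and O7-C1 form, and the product is `CC(=O)[C@@]12C(=O)C=CC(=O)[C@@H]1ON=C2Br`.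

The products differ at the ring carbons. On paths 4 and 3 the double bond with the acetyl group survives, and C5 and C10 each keep their hydrogen. On path 2, C9 ends up bonded to O7, and on path 1 to C6. In all four products C6 keeps its bromine and is doubly bonded to N8.

That leaves two open matters. Does the chain add across the double bond with the acetyl group or across the one with hydrogen at both ends? And on a given double bond, which carbon takes C6 and which takes O7?

How far apart do the reacting atoms stand at each saddle point? At every transition state the reacting atoms form a ring of five atoms. The optimised structures place them at 2.21 Å for C6-C10 and 2.31 Å for O7-C5 at the transition state of path 4. Next stands 2.17 Å for C6-C1 and 2.37 Å for O7-C9 at the transition state of path 2. Then come 2.21 Å for C6-C5 and 2.31 Å for O7-C10 at the transition state of path 3 and 2.26 Å for C6-C9 and 2.17 Å for O7-C1 at the transition state of path 1.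

How far have the bonds come? For the progress of the bonds, bond orders are Wiberg bond orders in the IAO basis and charges are IAO charges, at B3LYP-D3(BJ)/def2-SVP. O7-C1 and C6-C9 are about equally far along at the transition state of path 1. The transition state is early in all four paths.

Now the climb from the partners to each of these structures. The level is ωB97M-V/def2-TZVP//B3LYP-D3(BJ)/def2-SVP in the gas phase and the energies are given in electronic energy, unless something else is named; a barrier is counted from the separated molecules. Path 4 has a barrier on path 4 of 6.8 kcal/mol in electronic energy above the separated molecules at ωB97M-V/def2-TZVP//B3LYP-D3(BJ)/def2-SVP in the gas phase. Path 2 has a barrier on path 2 of 3.3 kcal/mol in electronic energy above the separated molecules at ωB97M-V/def2-TZVP//B3LYP-D3(BJ)/def2-SVP in the gas phase. Path 3 has a barrier on path 3 of 6.2 kcal/mol in electronic energy above the separated molecules at ωB97M-V/def2-TZVP//B3LYP-D3(BJ)/def2-SVP in the gas phase. Path 1 has a barrier on path 1 of 5.6 kcal/mol in electronic energy above the separated molecules at ωB97M-V/def2-TZVP//B3LYP-D3(BJ)/def2-SVP in the gas phase.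

What do these barriers say about the two orientations on the acetyl double bond? Path 2 is favoured over path 1, of the paths computed, and from path 2 to path 1 the barrier in electronic energy above the separated molecules at ωB97M-V/def2-TZVP//B3LYP-D3(BJ)/def2-SVP in the gas phase goes up by 2.3 kcal/mol, from 3.3 kcal/mol to 5.6 kcal/mol. Across all four paths, the lowest barrier in electronic energy above the separated molecules at ωB97M-V/def2-TZVP//B3LYP-D3(BJ)/def2-SVP in the gas phase in the series is 3.3 kcal/mol, on path 2. The calculation gives a range of 3.5 kcal/mol between the lowest and the highest value of the barrier in electronic energy above the separated molecules at ωB97M-V/def2-TZVP//B3LYP-D3(BJ)/def2-SVP in the gas phase in the series.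

And the remaining pairs? For the two orientations on the double bond with hydrogen at both ends, the barrier in electronic energy above the separated molecules at ωB97M-V/def2-TZVP//B3LYP-D3(BJ)/def2-SVP in the gas phase on path 3, 6.2 kcal/mol, and that on path 4, 6.8 kcal/mol, are about the same. Across the two double bonds, the barrier in electronic energy above the separated molecules at ωB97M-V/def2-TZVP//B3LYP-D3(BJ)/def2-SVP in the gas phase on path 1, 5.6 kcal/mol, and that on path 3, 6.2 kcal/mol, are about the same.

What about the products themselves, set against the separated partners? Path 4 has a reaction energy on path 4 of -48.2 kcal/mol in electronic energy between the separate, relaxed molecules of the two sides at ωB97M-V/def2-TZVP//B3LYP-D3(BJ)/def2-SVP in the gas phase. Path 2 has a reaction energy on path 2 of -50.8 kcal/mol in electronic energy between the separate, relaxed molecules of the two sides at ωB97M-V/def2-TZVP//B3LYP-D3(BJ)/def2-SVP in the gas phase. Path 3 has a reaction energy on path 3 of -48.6 kcal/mol in electronic energy between the separate, relaxed molecules of the two sides at ωB97M-V/def2-TZVP//B3LYP-D3(BJ)/def2-SVP in the gas phase. Path 1 has a reaction energy on path 1 of -47.3 kcal/mol in electronic energy between the separate, relaxed molecules of the two sides at ωB97M-V/def2-TZVP//B3LYP-D3(BJ)/def2-SVP in the gas phase.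

One more pair of numbers belongs to the two orientations on the acetyl double bond. The calculation also has a barrier on path 2 of -1.9 kcal/mol in electronic energy above the separated molecules at B3LYP-D3(BJ)/def2-SVP in the gas phase. Beside it stands a barrier on path 1 of 1.1 kcal/mol in electronic energy above the separated molecules at B3LYP-D3(BJ)/def2-SVP in the gas phase.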